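The bonds to be made in `COC(=O)[N-:8]/[N+:5](C)=[N:4]/C.C[Se][CH:6]=[CH2:9]>>COC(=O)[N:8]1[N:5](C)[N:4](C)[C@@H:6]([Se]C)[CH2:9]1` are N4-C6 and N8-C9, and the bonds N4-N5 and C6-C9 each drop to a single bond. As drawn, from left to right, this step is a 1,3-dipolar cycloaddition of an azimine to an alkene.

The azimine `C/[N:4]=[N+:5](\C)[N-:8]C(=O)OC` is an open chain of three nitrogen atoms, N8, N5 and N4, and both ends of that chain take part. N8 carries the formal negative charge and, beyond its link to N5, one substituent: a methoxycarbonyl group, a carbonyl carbon with a methyl ester oxygen on it. N5, the middle atom, carries the formal positive charge and a methyl group; it is joined to N8 by a single bond and to N4 by a double bond. N4, the far end of the chain, carries a methyl group. The alkene `[CH2:9]=[CH:6][Se]C` is methyl vinyl selenide. C6 carries one hydrogen and a selenium atom, and that selenium bears a methyl group. C9 is the methylene end, with two hydrogens. The labels give the pairing: N4, the end with the methyl group, goes to C6, the carbon with the selenium, and N8, the end with the ester group, goes to C9, the methylene end. Every atom of both molecules ends up in `COC(=O)[N:8]1[CH2:9][C@H:6]([Se]C)[N:4](C)[N:5]1C`. What is new in it is a saturated ring of five atoms, three nitrogens and two carbons, and the formal charges are gone. C6 now bears N4, a hydrogen and the methylselenyl group, and it is a stereocentre as drawn.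

Both barriers are electronic energies in the gas phase, counted from the separated molecules, on geometries from B3LYP-D3(BJ)/def2-SVP. This step's numbers are for its endo transition state. The barrier of this step: 13.5 kcal/mol at M06-2X/def2-TZVP; 12.9 kcal/mol at ωB97M-V/def2-TZVP; the move, -0.6 kcal/mol. That move has a median of -0.6 kcal/mol in its class (162 steps computed alike) and runs from -1.4 kcal/mol to +0.2 kcal/mol in eight of ten: this step lies inside that span. A next step of this class computed alike: its barrier at M06-2X/def2-TZVP plus the class's median, give or take 0.8 kcal/mol, is what to expect at ωB97M-V/def2-TZVP: it held in eight of ten or more of these steps. For this step the sum is 12.9 kcal/mol and the barrier at ωB97M-V/def2-TZVP 12.9 kcal/mol: 0.0 kcal/mol apart, within the allowance; without the median added the miss is 0.6 kcal/mol; this step is one of the 162 steps counted.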